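On seeing `C(/C=C/C=C/c1ccco1)(=O)/[CH:7]=[CH:5]/C=C/c1ccco1.[CH:6]1C[CH:9]=[CH:1][CH:4]=1.FC(F)(c1cc(cc(c1)C(F)(F)F)NC(=S)NC1CCCCC1)F>>[C@H:7]1([C@@H:6]2[CH:4]=[CH:1][C@@H:9](C2)[C@H:5]1/C=C/c1occc1)C(=O)/C=C/C=C/c1ccco1.c1c(cc(C(F)(F)F)cc1NC(NC1CCCCC1)=S)C(F)(F)F`, the forecaster reasoned that the cyclopentadiene should add across C7-C5 of the substrate in one uneven act. The reaction is a Diels-Alder reaction of an unsaturated carbonyl compound with a thiourea beside it. The aryl cyclohexyl thiourea should take no covalent part, and its two nitrogen-hydrogen groups should hold the ketone oxygen. The forecaster judged that the beta carbon C5 should be the electrophilic end of the unsaturated ketone, so C9 should bond to it first; C7 would pair with C6 later. Binding at the oxygen should polarise the acceptor further and draw charge from the diene towards the oxygen, and the forecaster reasoned that this should widen the gap between the two forming bonds. Against this, the forecaster argued that the furyl vinyl group on C5 should spread the acceptor orbital along the conjugated chain and make C5 less sharply electrophilic. Even so, the forecaster expected a clear gap, with C5-C9 the shorter of the two forming bonds at the transition state and C7-C6 the longer.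

For the barrier, the forecaster pictured the cyclopentadiene as a very reactive, pre-bent diene. The disubstituted alkene and the conjugation given up along the long furan-capped chain should raise the cost, and the donor furan should weaken the acceptor character of the ketone. The aryl cyclohexyl thiourea should recover part of that cost. The partners would probably lie in contact in the reactant, and the forecaster reasoned that their binding would not be credited to the barrier, which should push the value up. The forecaster weighed these effects and concluded with one value for the electronic barrier.

Both energies and geometries were produced by a neural network potential named OrbMol v2. The potential stands in for ωB97M-V with def2-TZVPD. Energies and geometries both carry a correction from a small network taught on related steps at the potential's target DFT level. Barriers are counted from the minimum on the reactant side, in gas-phase electronic energy; in that minimum the molecules form one complex. This step has a 21.2 kcal/mol barrier. The blind guess of 16.0 kcal/mol for the barrier lay 5.2 kcal/mol too low. Between reactant and product the calculation yields an energy of reaction of -16.5 kcal/mol, from start to end of the path, the products lying together as one complex. A single conformer and arrangement of the partners was followed, and a lower one may exist.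

In the drawn product, C5-C9 and C7-C6 are new bonds, C7-C5, C9-C1 and C4-C6 drop to single bonds, and C1-C4 becomes double. The Wiberg bond orders stem from GFN2-xTB. The two forming bonds show a bond order of 0.40 for C5-C9 at the transition state and a bond order of 0.21 for C7-C6. The reacting bond of the substrate shows a bond order of 1.36 for C7-C5. The ring of the diene shows a bond order of 1.40 for C9-C1, a bond order of 1.39 for C1-C4 and a bond order of 1.51 for C4-C6.

Now the lengths. The two new bonds of the product show C5-C9 at 1.57 Å at the product end and a C7-C6 distance of 1.57 Å at the path's product end. The computed saddle point has C5-C9 of length 2.03 Å. The forecast of 2.15 Å for C5-C9 turned out 0.12 Å too long. C7-C6 at the transition state, 2.41 Å, is longer than C5-C9, 2.03 Å. The blind guess of 2.65 Å for C7-C6 at the saddle point ended up 0.24 Å too long. A hydrogen bond that is not drawn joins a hydrogen on nitrogen of the aryl cyclohexyl thiourea to a carbonyl oxygen at all three points. A hydrogen bond that is not drawn joins another hydrogen on nitrogen of the aryl cyclohexyl thiourea to a carbonyl oxygen at all three points. The carbonyl group on the alkene lies under the diene (endo), and the other approach is not told here.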